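In the substrate `c1ccccc1COc1ccc(/C=C2/SC(=O)N(CN3CCN(CC3)C[C:7]#[CH:9])C2=O)cc1`, the terminal alkyne carbon C9 bears a hydrogen, and C7 bears a methylene group that links it to a piperazine nitrogen. The other piperazine nitrogen carries a methylene link to a five-membered ring that holds sulfur, nitrogen and two carbonyl groups, and that ring bears a benzylidene group. In the fluorobenzyl azide `[N+:5](=[N-:2])=[N:1]Cc1ccc(cc1)F`, N1 bears the benzylic methylene group, N5 is the central azide nitrogen and N2 is the terminal one. The product is `N1(CN2C(=O)S/C(C2=O)=C/c2ccc(OCc3ccccc3)cc2)CCN(C[c:7]2[cH:9][n:1](Cc3ccc(F)cc3)[n:5][n:2]2)CC1`. C9-N1 and C7-N2 form, and its triazole ring holds C7, C9, N1, N5 and N2.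

The drawing shows a cycloaddition of an azide to a terminal alkyne that gives the 1,4-triazole.

The forecaster had the drawings, the bonds that change, the method and the questions, and no number. The forecaster assumed that the alkyne would be essentially unactivated. It reasoned that such a pair would need substantial distortion of both partners. It expected attractive dispersion between two large and polarisable partners to lower the barrier a little. The forecaster expected both forming bonds to be long at the saddle point. The forecaster judged C9 to be unhindered and expected C9-N1 to be the shorter forming bond. It reasoned that the propargylic substituent would hinder C7 and that C7-N2 should be the longer one. OrbMol v2 (a neural network potential) supplied both energies and geometries. The potential approximates ωB97M-V with def2-TZVPD. Geometries and energies both include a correction from a small network trained on like steps at the potential's target DFT level.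

The optimised transition state shows lengths of 2.14 Å for C9-N1 and 2.14 Å for C7-N2 at the transition state. The forecast of 2.05 Å for C9-N1 was 0.09 Å too short. The forecast of 2.22 Å for C7-N2 proved 0.08 Å too long. The new bonds of the triazole appear as C9-N1 measuring 1.35 Å at the path's end and C7-N2 measuring 1.36 Å at the path's end.

How far have the bonds changed at the saddle point? GFN2-xTB gave the Wiberg bond orders and the charges. The two forming bonds carry a bond order of 0.26 for C9-N1 at the saddle and a bond order of 0.27 for C7-N2. Within the alkyne and azide units, the same structure has a bond order of 2.57 for C9-C7, a bond order of 1.47 for N1-N5 and a bond order of 2.05 for N5-N2. Which partner gives up charge? The substrate has given up electron density at the saddle point, and the fluorobenzyl azide has taken up electron density at the saddle point.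

The question of height comes next. The zero is the separate molecules, in gas-phase electronic energy. For this saddle point the calculation returns a barrier of 13.4 kcal/mol. The blind guess of 20.0 kcal/mol for the barrier came out 6.6 kcal/mol too high. For the step as a whole, the computed result is an energy of reaction of -83.5 kcal/mol between the separated, relaxed molecules of both sides. The barrier comes from one initial conformer.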